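Let us begin at the reactant end of the path, with the molecule exactly as the left-hand structure draws it: `COc1ccc(-c2cc[c:9]([N:3]=[N+:5]=[N-:4])[n:6]c2)cc1>>COc1ccc(-c2cc[c:9]3[n:3][n:5][n:4][n:6]3c2)cc1`. As drawn, from left to right, this step is an azide-tetrazole ring closure.

What do you see on the left? There are two six-membered rings joined by a single bond. One is a benzene ring carrying a methoxy group, and it is drawn the same on both sides of the arrow. The other is a pyridine ring, and its ring nitrogen is N6. Next to N6 stands C9, and C9 carries the azide chain. N3 is the chain atom bonded to C9, N5 is the middle atom with a formal positive charge, and N4 is the terminal atom with a formal negative charge.

Now look to the right. What is new there? N4 is bonded to N6, so a new ring closes. The product holds a five-membered ring fused to the six-membered one. Its atoms are C9, N3, N5, N4 and N6. The formal charges of the chain are gone from the drawing. Nothing enters and nothing leaves, since both sides hold the same atoms. Exactly one bond forms, N6-N4. C9-N3 and N5-N4 link the same atoms on both sides of the arrow.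

That leaves several questions open. Where along the path does the transition state lie? How high is the barrier of this step? How does the right-hand structure stand in energy against the left-hand one? And in how many stages do the bonds change?

We need two conventions for what comes next. For the energies, the level is B3LYP-D3(BJ)/def2-SVP in the gas phase and the energies are given in electronic energy, unless something else is named; a barrier is counted from the minimum at the reactant end of the path. For the bonds, by bond order is meant the Wiberg bond order in the IAO basis, by charge the IAO charge.

Now follow the path. Keep your eye on N6 and N4, the two atoms of the new bond, as you go along: 4% into the stretch of the path in which the bonds change, the electronic energy at B3LYP-D3(BJ)/def2-SVP in the gas phase stands at 14.7 kcal/mol above the minimum at the reactant end of the path; N6-N4 is 2.43 Å long (bond order 0.10).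

Where is the summit of this path? The transition state comes at 48% of the stretch of the path in which the bonds change. Judged by how far the bond changes have come, the transition state is early.

And how high is that summit? The calculation gives a barrier of 20.5 kcal/mol in electronic energy above the minimum at the reactant end of the path at B3LYP-D3(BJ)/def2-SVP in the gas phase. Next to it stands a barrier of 20.0 kcal/mol in electronic energy above the minimum at the reactant end of the path at ωB97M-V/def2-TZVP//B3LYP-D3(BJ)/def2-SVP in the gas phase.

Stay with N6 and N4 and move on along the path: 49% into the stretch of the path in which the bonds change, the electronic energy at B3LYP-D3(BJ)/def2-SVP in the gas phase stands at 20.5 kcal/mol above the minimum at the reactant end of the path; N6-N4 is 1.97 Å long (bond order 0.46). The point at 49% of that stretch is not the path's end: its energy stands 19.3 kcal/mol above the minimum at the product end of the path. This step has a 1.2 kcal/mol reaction energy in electronic energy between the minima at the two ends of the path at B3LYP-D3(BJ)/def2-SVP in the gas phase.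

How many stages does the change take? Along the path the bonds change in one stage.

And where along the stretch does N6-N4 pass the middle of its change? N6-N4 reaches half of its change at 60% of the stretch of the path in which the bonds change. On the same geometries the more reliable ωB97M-V/def2-TZVP gives this step a reaction energy of -4.7 kcal/mol. In electronic energy the step is therefore downhill, not uphill.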